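Take the step as drawn: `N#C[C:10]#[N+:2][CH-:7][C:5]1=[C:4]([CH3:8])CCCC1>>N#C/[CH:10]=[N:2]/[CH:7]=[C:5]1/CCCC[C:4]1=[CH2:8]`. A methyl group, C8, sits on the ring carbon C4, and C4 is double-bonded to C5 in a six-membered carbocycle. C5 carries C7, the carbon with the formal negative charge, and C7 is bonded to N2, the atom with the formal positive charge. N2 leads on to C10, which bears a cyano group and no hydrogen. So the hydrogen H8 on the methyl group has a partner site at the far end of the chain.

The step drawn here, read from left to right, is a [1,6] shift of hydrogen from a methyl group, cis to the dipole on the far carbon of the vinyl group, to the nitrile carbon of a C-vinyl nitrile ylide, giving a 2-azatriene.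

Reading the two sides, H8-C10 forms and H8-C8 breaks. C8-C4 rises to a double bond, C5-C7 rises to a double bond, C4-C5 drops to a single bond, and N2-C10 drops from a triple to a double bond. The saddle point and the minima on both sides were optimised at B3LYP-D3(BJ)/def2-SVP, and every other level here is a single point on those structures. How high is the barrier for this hydrogen transfer? How far apart do the numbers lie from one level to the next? The level is B3LYP-D3(BJ)/def2-SVP in the gas phase, the energies are given in electronic energy and a barrier is counted from the reactant at its lowest located minimum, unless something else is named.

The first change to look at touches the basis set alone. Set against B3LYP-D3(BJ)/def2-SVP, B3LYP-D3(BJ)/def2-TZVP//B3LYP-D3(BJ)/def2-SVP moves the barrier, counted from the reactant at its lowest located minimum, by 1.0 kcal/mol: the two values count as about the same; both barriers are in electronic energy in the gas phase. A second change leaves off the dispersion correction and brings in another basis set. Set against B3LYP-D3(BJ)/def2-SVP, B3LYP/6-31G(d)//B3LYP-D3(BJ)/def2-SVP raises the barrier, counted from the reactant at its lowest located minimum, by 1.5 kcal/mol; both barriers are in electronic energy in the gas phase. The third level carries that same basis set under another functional. Set against B3LYP-D3(BJ)/def2-SVP, M06-2X/6-31G(d)//B3LYP-D3(BJ)/def2-SVP raises the barrier, counted from the reactant at its lowest located minimum, by 2.5 kcal/mol; both barriers are in electronic energy in the gas phase.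

Now the barriers themselves, beginning where the structures were found. The hydrogen transfer from C8 to C10 has a 15.6 kcal/mol barrier in electronic energy above the reactant at its lowest located minimum at B3LYP-D3(BJ)/def2-SVP in the gas phase. Next in line stands a 16.6 kcal/mol barrier in electronic energy above the reactant at its lowest located minimum at B3LYP-D3(BJ)/def2-TZVP//B3LYP-D3(BJ)/def2-SVP in the gas phase. Then comes a 17.1 kcal/mol barrier in electronic energy above the reactant at its lowest located minimum at B3LYP/6-31G(d)//B3LYP-D3(BJ)/def2-SVP in the gas phase, and after it an 18.1 kcal/mol barrier in electronic energy above the reactant at its lowest located minimum at M06-2X/6-31G(d)//B3LYP-D3(BJ)/def2-SVP in the gas phase. A fifth level completes the set, with a 16.6 kcal/mol barrier in electronic energy above the reactant at its lowest located minimum at ωB97X-D/def2-SVP//B3LYP-D3(BJ)/def2-SVP in the gas phase.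

The far side of the step has an exocyclic methylene at C4 and the former H8 on C10. The step as drawn has a reaction energy that comes to -17.1 kcal/mol in electronic energy between the reactant and the product, each at its lowest located minimum at B3LYP-D3(BJ)/def2-SVP in the gas phase. Next in line stands a reaction energy that comes to -18.3 kcal/mol in electronic energy between the reactant and the product, each at its lowest located minimum at B3LYP-D3(BJ)/def2-TZVP//B3LYP-D3(BJ)/def2-SVP in the gas phase. Then comes a reaction energy that comes to -18.1 kcal/mol in electronic energy between the reactant and the product, each at its lowest located minimum at B3LYP/6-31G(d)//B3LYP-D3(BJ)/def2-SVP in the gas phase, and after it a reaction energy that comes to -20.5 kcal/mol in electronic energy between the reactant and the product, each at its lowest located minimum at M06-2X/6-31G(d)//B3LYP-D3(BJ)/def2-SVP in the gas phase. The fifth level has a reaction energy that comes to -18.7 kcal/mol in electronic energy between the reactant and the product, each at its lowest located minimum at ωB97X-D/def2-SVP//B3LYP-D3(BJ)/def2-SVP in the gas phase.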